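I begin with what the forecaster could see: the structures and the bonds that change. It could see no number from the calculation. I lay out the same view. The reaction as drawn is `c1ccccc1[C@]1(C(N(C(c2n[c:4](ccc2)[Cl:6])(C)C)C=C1C)=O)C(OC)=O.c1n[n-:1]cc1>>C([C@]1(c2ccccc2)C(N(C=C1C)C(C)(c1ccc[c:4](-[n:1]2cccn2)n1)C)=O)(OC)=O.[Cl-:6]`.

The step is an attack by an anionic nucleophile at a halogen-bearing aromatic carbon.

I read the structures. The ring that bears chlorine has six atoms, and one of them is nitrogen. C4 bears Cl6 and stands next to that ring nitrogen. The other carbon beside the ring nitrogen holds a carbon with two methyl groups, and that carbon is joined to the lactam nitrogen. N1 sits in a five-membered ring with two adjacent nitrogens and carries the formal negative charge. Two bonds change: C4-N1 forms and C4-Cl6 breaks.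

Now the forecaster's reasoning. The forecaster reasoned that the ring nitrogen would accept negative charge during the attack. It reasoned that one ring nitrogen, with no nitro or cyano group, would activate the ring only modestly. The forecaster judged the pyrazolide a fairly weak nucleophile because its charge would be shared between two nitrogens. It expected the anion to sit well bound against the polarised hydrogens and the dipoles of the substrate. The barrier would have to climb out of that binding. The forecaster argued that the gas phase would keep the barrier from being much higher. It guessed a value for the barrier on that reasoning. The forecaster thought that the addition would be the costly part, so C4-N1 should be well advanced at the transition state. It expected C4-Cl6 to be stretched there, since chloride loss should be coupled to the addition and chlorine's long bonds should stretch readily.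

I turn to the calculation. Both energies and geometries stem from a neural network potential named OrbMol v2. Values are gas-phase electronic energy, measured from the complex of the two partners.

Height comes next. The calculation puts this step at a barrier of 22.7 kcal/mol. The blind guess of 20.0 kcal/mol for the barrier proved 2.7 kcal/mol too low. The reaction itself has a reaction energy of -27.3 kcal/mol, from the first minimum to the last, the products lying together as one complex. The start is one located arrangement of the partners, in one conformer, which need not be the lowest.

Now I go to the bonds. Wiberg bond orders and charges were computed with GFN2-xTB.

I take the forming bond. In the product I find C4-N1 measuring 1.42 Å at the path's product end. The saddle point has a C4-N1 bond order of 0.45 at the saddle point and C4-N1 at 1.90 Å at the saddle point. The guess of 1.85 Å for C4-N1 turned out 0.05 Å too short.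

I take the bond to chlorine. In the reactant I find C4-Cl6 at 1.76 Å at the reactant end of the path. The saddle point has a C4-Cl6 bond order of 0.86 in the transition state and C4-Cl6 at 1.81 Å at the transition state. The guess of 2.10 Å for C4-Cl6 proved 0.29 Å too long. The potential was built to copy ωB97M-V with def2-TZVPD. To agree with DFT on similar steps, the energy of the saddle point was lowered by three tenths of a kcal/mol.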